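The groups around the reacting atoms can be read straight off the drawing: `[C@H]12[C@H]([N:9](Cc3c4c(nc(nc4O)N)[nH]c3)CCC[CH2:1][Br:5])C=C[C@@H]2OC(C)(O1)C>>C1[C@@H]([N+:9]2(Cc3c4c(nc(nc4O)N)[nH]c3)CCC[CH2:1]2)[C@H]2OC(O[C@H]2C=1)(C)C.[Br-:5]`. N9 carries three groups: a chain of four carbons, a methylene bound to a fused two-ring heterocycle with an amino and a hydroxyl group, and a carbon of the ring that holds the carbon-carbon double bond. That ring carbon has the double bond's vinyl carbon on one side and an oxygen-bearing carbon on the other. The oxygen belongs to a ring with two methyl groups. C1 is the terminal carbon of the chain, with two hydrogens and Br5, and three methylenes separate it from N9.

The step is a ring closure in which an amine displaces bromide from its own chain. N9-C1 forms and C1-Br5 breaks. The product carries a new five-membered ring. N9 bears a formal positive charge in the product, and bromide appears as an anion.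

None of this tells what has to be known. How long are the two bonds at the transition state? How high is the barrier, and where does the step finish?

Two lengths frame the question: the computation gives a C1-Br5 separation of 1.96 Å at the path's reactant end and N9-C1 at 1.54 Å in the path's last minimum. Between those two pictures, the transition state has N9-C1 of length 2.09 Å and C1-Br5 at 2.49 Å in the transition state.

A length is one measure, and a second one needs defining: the bond orders are of Wiberg's kind, by GFN2-xTB. How much of each bond is present at the saddle point? The optimised structure shows an N9-C1 bond order of 0.30 in the transition structure and a C1-Br5 bond order of 0.57.

What does that geometry cost in energy? The geometries and energies come from OrbMol v2, which is a neural network potential. For the energies, the measure is gas-phase electronic energy, from the path's first minimum, unless said otherwise. The calculation arrives at a barrier that comes to 25.2 kcal/mol. The path was traced from a single initial conformer.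

And the balance of the step as a whole? The computed answer is a 6.2 kcal/mol reaction energy from the first minimum to the last, the products staying together as an ion pair. The potential stands in for ωB97M-V/def2-TZVPD. The uphill reaction energy belongs to the gas phase. A polar solvent stabilises the ammonium and bromide ions, and there such a ring closure runs downhill.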